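What is the barrier of this step, and how does its value depend on the starting point of the count and on the level of theory? In `O=[C:8]=[C:3](Cl)Cl` two chlorine atoms sit on C3, and C3 is double-bonded to C8, which bears the oxygen. In `C[C:6]#[CH:9]` a methyl group sits on C6, and C9 at the other end of the triple bond bears one hydrogen. The reaction as drawn is `O=[C:8]=[C:3](Cl)Cl.C[C:6]#[CH:9]>>C[C:6]1=[CH:9][C:3](Cl)(Cl)[C:8]1=O`. Reading the drawing, C3-C9 and C8-C6 are new bonds, C3-C8 drops to a single bond, and the triple bond C6-C9 drops to a double bond. Four carbon atoms then make up the ring of the product `CC1=CC(Cl)(Cl)C1=O`. The step drawn here, read from left to right, is a [2+2] cycloaddition of a ketene with an alkyne to a cyclobutenone.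

From these structures the forecaster reasoned that the chlorine atoms and the oxygen would leave the ketene strongly electrophilic. It reasoned that an alkyne should be harder to bring into such a step than an alkene, and that the methyl group should help. The forecaster judged that the reactive ketene should offset part of that difficulty. For the whole step, the forecaster reasoned that two new carbon-carbon single bonds in place of two pi bonds should release a great deal of energy. It expected the four-membered ring to give part of that energy back.

What follows is electronic energy at ωB97M-V/def2-TZVP on geometries from B3LYP-D3(BJ)/def2-SVP in the gas phase wherever nothing else is named, with each barrier counted from the separated molecules. The calculation gives a barrier in electronic energy above the separated molecules at ωB97M-V/def2-TZVP//B3LYP-D3(BJ)/def2-SVP in the gas phase that comes to 19.9 kcal/mol. On the height of this climb, the blind forecast of 22.0 kcal/mol for the barrier in electronic energy above the separated molecules at ωB97M-V/def2-TZVP//B3LYP-D3(BJ)/def2-SVP in the gas phase lies 2.1 kcal/mol over the calculated value.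

The separated molecules are one starting point for the count. The complex of the two partners, at the reactant end of the path, is another. Counting from that complex gives a barrier in electronic energy above the complex of the two partners at ωB97M-V/def2-TZVP//B3LYP-D3(BJ)/def2-SVP in the gas phase that comes to 23.5 kcal/mol. The two starting points can also be set side by side at the level that supplied the geometries. Counted from the complex of the two partners the barrier in electronic energy at B3LYP-D3(BJ)/def2-SVP in the gas phase is 5.8 kcal/mol higher than counted from the separated molecules. One caution: in a basis of this size each partner borrows the other's basis functions once the two are close, which lowers the complex and the transition state by a few kcal/mol against the separated molecules (basis-set superposition).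

The next question concerns the level of theory, with the structures left untouched. Keeping the structures of the saddle point and of the minima on both sides as B3LYP-D3(BJ)/def2-SVP gave them, the barrier in electronic energy above the separated molecules in the gas phase is 13.5 kcal/mol at B3LYP-D3(BJ)/def2-SVP, 17.2 kcal/mol at B3LYP/6-31G(d), 18.2 kcal/mol at ωB97X-D/6-311+G(d,p), 20.0 kcal/mol at ωB97X-D/def2-TZVP and 19.9 kcal/mol at ωB97M-V/def2-TZVP. Each of these values can then be set against the value at the level of the geometries. In electronic energy in the gas phase, the change from B3LYP-D3(BJ)/def2-SVP to B3LYP/6-31G(d)//B3LYP-D3(BJ)/def2-SVP raises the barrier, counted from the separated molecules, by 3.7 kcal/mol. Likewise, in electronic energy in the gas phase, the change from B3LYP-D3(BJ)/def2-SVP to ωB97X-D/6-311+G(d,p)//B3LYP-D3(BJ)/def2-SVP raises the barrier, counted from the separated molecules, by 4.7 kcal/mol. Finally, in electronic energy in the gas phase, the change from B3LYP-D3(BJ)/def2-SVP to ωB97X-D/def2-TZVP//B3LYP-D3(BJ)/def2-SVP raises the barrier, counted from the separated molecules, by 6.5 kcal/mol.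

That leaves the place where the step leads. The calculation finds a reaction energy of -51.4 kcal/mol in electronic energy between the minima at the two ends of the path at ωB97M-V/def2-TZVP//B3LYP-D3(BJ)/def2-SVP in the gas phase. The same path shows a reaction energy of -51.3 kcal/mol in electronic energy between the minima at the two ends of the path at B3LYP-D3(BJ)/def2-SVP in the gas phase. The two sides show a reaction energy of -55.0 kcal/mol in electronic energy between the separate, relaxed molecules of the two sides at ωB97M-V/def2-TZVP//B3LYP-D3(BJ)/def2-SVP in the gas phase. The blind forecast of -35.0 kcal/mol for the reaction energy in electronic energy between the separate, relaxed molecules of the two sides at ωB97M-V/def2-TZVP//B3LYP-D3(BJ)/def2-SVP in the gas phase lies 20.0 kcal/mol over the calculated value.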